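Which bonds have to be made and broken in `C1CC1[NH+:7](C1CC1)[BH3-:9].C[CH:4]=[O:3]>>C1CC1[N:7](C1CC1)[BH2:9].C[CH2:4][OH:3]`?

The step drawn here, read from left to right, is a transfer of two hydrogens from an amine borane to a carbonyl group.

Which atoms exchange partners? H7 passes from N7 to O3: H7-N7 breaks and H7-O3 forms. H9 passes from B9 to C4: B9-H9 breaks and H9-C4 forms. C4-O3 drops to a single bond.

What are the two molecules on the left? The amine borane is built on dicyclopropylamine: N7 carries two cyclopropyl rings, H7 and B9, and B9 carries three hydrogens, H9 among them. As drawn, N7 bears a formal plus charge and B9 a formal minus charge. The other molecule is acetaldehyde, in which C4 carries a methyl group and one hydrogen.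

What are the two molecules on the right? One is an aminoborane, drawn neutral, with two hydrogens on B9. The other is ethanol, in which C4 is a methylene carbon between the methyl group and O3.

How many neighbours does each reacting atom have? On the left, N7 and B9 have four each, C4 has three and O3 has one. On the right, N7 and B9 have three each, C4 has four and O3 has two.

The two levels differ in how the energy is computed, not in the structures: the geometries are those of B3LYP-D3(BJ)/def2-SVP; each reaction energy is taken between the separate, relaxed molecules of the two sides; all energies are electronic energies in the gas phase.

This step's reaction energy is -24.2 kcal/mol at M06-2X/def2-TZVP and -21.7 kcal/mol at ωB97M-V/def2-TZVP: a shift of +2.5 kcal/mol.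

For this class (296 counted steps), the shift has a median of +2.3 kcal/mol, eight of ten from +2.0 kcal/mol to +2.7 kcal/mol; this step is among those counted and lies inside that span.

Given a further step of the class, the class's rule gives that step's reaction energy at ωB97M-V/def2-TZVP as the one at M06-2X/def2-TZVP plus 2.3 kcal/mol; 0.4 kcal/mol is the margin (how far that span reaches from its median); what the margin covers is the shift's spread among the counted steps, not the error of either level.

For this step the rule yields -24.2 kcal/mol plus 2.3 kcal/mol, that is -21.9 kcal/mol; at ωB97M-V/def2-TZVP the calculation gives -21.7 kcal/mol, a gap of 0.2 kcal/mol, inside the margin.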